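`C[C:3](CC#N)=[CH2:10].Fc1c(F)c(F)c([C:6](=[O:9])[O:1][OH:7])c(F)c1F>>C[C@@:3]1(CC#N)[CH2:10][O:7]1.Fc1c(F)c(F)c([C:6]([OH:9])=[O:1])c(F)c1F`

`C[C:3](CC#N)=[CH2:10].Clc1ccc([C:6](=[O:9])[O:1][OH:7])cc1>>C[C@@:3]1(CC#N)[CH2:10][O:7]1.Clc1ccc([C:6]([OH:9])=[O:1])cc1`

The two reactions drawn here belong to one class: read from left to right, each is an epoxidation of an alkene by a peracid (the Prilezhaev reaction).

The alkene is the same in the pentafluorophenyl member and in the 4-chlorophenyl member: a terminal double bond between C3 and C10, with C10 a methylene end and C3 carrying a methyl group and a cyanomethyl group. The reacting part of the peracid is the same as well: C6 is double-bonded to O9 and single-bonded to O1, O1 is joined to O7, and O7 carries H7. In both members C10-O7 and C3-O7 form, closing a three-membered ring of C3, C10 and O7. O7-O1 breaks, O7-H7 breaks, and H7-O9 forms. C10-C3 drops to a single bond, C6-O9 drops to a single bond, and O1-C6 rises to a double bond.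

The one change is the aromatic ring on C6. The pentafluorophenyl member has a benzene ring with fluorine on each of its five free carbons; the 4-chlorophenyl member has one chlorine on the ring carbon opposite the point of attachment and hydrogen on the other four. C6 forms and breaks no bond of its own, though its two bonds to oxygen change order. It is bonded to both O1 and O9, and O1 stands between C6 and O7.

The products are the epoxide, the same in both members, and a carboxylic acid that still carries its member's aromatic ring on C6. O1 is its carbonyl oxygen, and O9 carries the former H7 as its hydroxyl group.

At 1.0 kcal/mol or less a gap counts as too close to call; the two barriers have one kind of zero: the separated molecules; all barriers here are electronic energies in the gas phase; the energies at both levels rest on the geometries optimised at B3LYP-D3(BJ)/def2-SVP.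

The pentafluorophenyl member comes to a barrier of 9.7 kcal/mol at B3LYP-D3(BJ)/def2-SVP, the 4-chlorophenyl member to one of 11.4 kcal/mol; the gap is 1.7 kcal/mol, and the lower barrier is the pentafluorophenyl member's.

For the pentafluorophenyl member the barrier at B3LYP-D3(BJ)/def2-TZVP is 10.9 kcal/mol, for the 4-chlorophenyl member it is 13.2 kcal/mol, a gap of 2.3 kcal/mol with the pentafluorophenyl member as the lower.

Between B3LYP-D3(BJ)/def2-SVP and B3LYP-D3(BJ)/def2-TZVP the two barriers move by +1.2 kcal/mol (the pentafluorophenyl member) and +1.8 kcal/mol (the 4-chlorophenyl member): the gap (the 4-chlorophenyl member's barrier less the pentafluorophenyl member's) goes from +1.7 kcal/mol to +2.3 kcal/mol and so moves by 0.6 kcal/mol.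

Across 551 counted pairs of 404 reactions in this class, the same change of level moves a barrier by 1.8 kcal/mol in the median and a pair's gap by 0.5 kcal/mol, sizes without sign; eight of ten gaps move by 1.0 kcal/mol or less; the order that is called at B3LYP-D3(BJ)/def2-SVP, in 390 pairs, stands at B3LYP-D3(BJ)/def2-TZVP in 355, is turned round in none and is too close to call in 35; this pair is among those counted.

As for a further pair of this class, the estimate of the gap at B3LYP-D3(BJ)/def2-TZVP is the gap at B3LYP-D3(BJ)/def2-SVP, to within 1.0 kcal/mol in eight cases of ten; a single barrier is another matter: its median move, 1.8 kcal/mol, is at least twice the gap's, 0.5 kcal/mol; what is counted is how the change of level carries through a pair, not the error of either level.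

The gap of this pair moves by 0.6 kcal/mol, which lies within the 1.0 kcal/mol of eight in ten; the pentafluorophenyl member has the lower barrier at B3LYP-D3(BJ)/def2-SVP and at B3LYP-D3(BJ)/def2-TZVP alike: the order holds.

How often such an estimate holds was counted on some computed cases of the class; for further cases it may hold less often.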